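The forecaster thought about how the ends of the two molecules would pair up in this drawing: `Cl[C:4]#[N+:5][N-:1]c1ccccc1.c1cncc([C:8]#[CH:6])c1>>Cl[c:4]1[n:5][n:1](-c2ccccc2)[cH:6][c:8]1-c1cccnc1`. The step drawn here, read from left to right, is a 1,3-dipolar cycloaddition of a nitrile imine to an alkyne. Partner A is `Cl[C:4]#[N+:5][N-:1]c1ccccc1`, which bears N1, C4 and N5, and partner B is `[CH:6]#[C:8]c1cccnc1`, which bears C6 and C8. On partner A the chlorine sits on C4 and the phenyl ring on N1. On partner B the pyridyl ring sits on C8, and C6 carries a hydrogen. Two bonds form, C4-C8 and N1-C6, and a five-membered ring closes with N5 and N1 side by side.

The forecaster reasoned that the substituents on C4 and C8 would hold the carbon-carbon bond back. It expected C4-C8 to be still long at the transition state, and it expected N1-C6 to be tighter. The forecaster expected an early transition state because the stabilisation of the finished ring would appear only after closure. It reasoned that two molecules joining into one would pay a price in entropy, and it thought the pyridyl ring would give only slight help. The forecaster guessed a figure for the free-energy barrier above the complex from those two points.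

The calculation now takes over, starting with the two forming bonds. The optimised structure has a C4-C8 distance of 2.38 Å at the transition state. The forecast of 2.40 Å for C4-C8 turned out 0.02 Å too long, which counts as a hit. The other new bond comes out with an N1-C6 distance of 2.43 Å. The forecast of 2.20 Å for N1-C6 turned out 0.23 Å too short. For scale, the path ends with a C4-C8 distance of 1.43 Å at the product end of the path and an N1-C6 distance of 1.36 Å.

Distances are one measure, and bond orders are another. For that next question, the charges are IAO charges and the bond orders are of Wiberg's kind, in the IAO basis, at B3LYP-D3(BJ)/def2-SVP. Bond by bond, the structure carries a C4-C8 bond order of 0.19 at the transition state and an N1-C6 bond order of 0.17. The two forming bonds have made 14% of their change in bond order on average. Inside the two partners, the bonds already present show an N5-N1 bond order of 1.43, a C4-N5 bond order of 1.99 and a C8-C6 bond order of 2.60. C4-C8 and N1-C6 are about equally far along at the transition state, with a synchronicity of 0.94 at the transition state. The path runs in one stage. On the look of this structure, the blind forecast that the transition state would be early holds: this is an early transition state.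

Next come the charges on the atoms that bond. The path opens with C4 with a charge of -0.11 e at the reactant end of the path, and the saddle region has C4 with a charge of -0.06 e at the transition state. At the nitrogen end the same two points give N1 with a charge of -0.20 e at the reactant end of the path and N1 with a charge of -0.16 e at the transition state.

Now for the energies. For all of them, the setting, unless another is named: free energy (low modes after Grimme, 1 M), ωB97M-V/def2-TZVP//B3LYP-D3(BJ)/def2-SVP, the gas phase, with a barrier measured from the complex of the two partners. Taken apart, the two partners have orbitals to compare. Partner A has the HOMO of partner A at -6.1 eV at B3LYP-D3(BJ)/def2-SVP and the LUMO of partner A at -2.4 eV at B3LYP-D3(BJ)/def2-SVP. Partner B has the HOMO of partner B at -6.9 eV at B3LYP-D3(BJ)/def2-SVP and the LUMO of partner B at -1.5 eV at B3LYP-D3(BJ)/def2-SVP. The gap from the HOMO of partner A to the LUMO of partner B at B3LYP-D3(BJ)/def2-SVP, 4.6 eV, and the gap from the HOMO of partner B to the LUMO of partner A at B3LYP-D3(BJ)/def2-SVP, 4.5 eV, are about the same.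

Getting the two molecules into shape for the ring closure has its cost. The electronic distortion energy of partner B at B3LYP-D3(BJ)/def2-SVP in the gas phase, 4.6 kcal/mol, is smaller than that of partner A, 7.9 kcal/mol. The contact between the partners comes in as an electronic interaction energy of -10.9 kcal/mol between the two distorted partners at the transition state at B3LYP-D3(BJ)/def2-SVP in the gas phase. For the step as a whole, the calculation has a -105.0 kcal/mol reaction energy in free energy (low modes after Grimme, 1 M) between the minima at the two ends of the path at ωB97M-V/def2-TZVP//B3LYP-D3(BJ)/def2-SVP in the gas phase.

How high is the climb to the transition state? One set of structures, the saddle point and the minima on both sides as optimised at B3LYP-D3(BJ)/def2-SVP, gives a barrier in free energy (low modes after Grimme, 1 M) above the complex of the two partners in the gas phase of 9.0 kcal/mol at B3LYP-D3(BJ)/def2-SVP, 9.7 kcal/mol at M06-2X/6-31G(d), 8.6 kcal/mol at PBE0-D3(BJ)/def2-TZVP, 11.1 kcal/mol at ωB97X-D/def2-SVP and 10.5 kcal/mol at ωB97M-V/def2-TZVP. The blind forecast of 18.0 kcal/mol for the barrier in free energy (low modes after Grimme, 1 M) above the complex of the two partners at ωB97M-V/def2-TZVP//B3LYP-D3(BJ)/def2-SVP in the gas phase turned out 7.5 kcal/mol too high.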